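Two molecules go in and one bicyclic product comes out: `C[c:3]1[n:9][n:10][cH:7][n:8][n:1]1.N#C/[CH:4]=[CH:2]/C(F)(F)F>>C[C@:3]12[N:9]=[N:10][C@H:7]([N:8]=[N:1]1)[C@@H:2](C(F)(F)F)[C@@H:4]2C#N`.

The forecaster thought that the six-membered ring on the left would be strongly short of electrons. The step drawn here, read from left to right, is a Diels-Alder reaction of an azine with an alkene or allene. Partner A is `C[c:3]1[n:9][n:10][cH:7][n:8][n:1]1`, which bears N1, C3, C7, N8, N9 and N10, and partner B is `N#C/[CH:4]=[CH:2]/C(F)(F)F`, which bears C2 and C4.

I read the atoms off next. C3 carries the methyl group and C7 carries a hydrogen. C4 carries the cyano group and C2 carries the trifluoromethyl group. Two bonds must form, C3-C4 and C7-C2. In the product N1-N8 and N9-N10 are drawn as double bonds, and C4-C2 is drawn as a single bond. That is my map of the atoms. Now back to the forecast.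

The forecaster reasoned that partner A would react best with an alkene that could feed electrons into its low empty orbital. The forecaster judged partner B to be the opposite, with both of its groups pulling electrons away from the double bond. It reasoned that this mismatch would weaken the main orbital interaction. The barrier should then stand noticeably above that of a plain alkene.

Next come the two forming bonds. The forecaster thought that the methyl group and the cyano group would make the C3-C4 side the more encumbered one. It reasoned that the cyano group would also polarize C4 and make it hold back slightly. C7-C2 should therefore be somewhat shorter than C3-C4 at the transition state. The forecaster expected a moderate difference, since neither partner would bring a strong donor.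

Then comes the look of the saddle point. The forecaster concluded that the transition state would be central, with two flat reactants and forming bonds still long as its grounds.

Now I turn to the calculation. I need an energy, so I fix the convention: unless the sentence names something else, read every energy as electronic energy at ωB97M-V/def2-TZVP on geometries from B3LYP-D3(BJ)/def2-SVP in the gas phase and every barrier as measured from the separated molecules.

How high is the climb? One set of structures, the saddle point and the minima on both sides as optimised at B3LYP-D3(BJ)/def2-SVP, gives a barrier in electronic energy above the separated molecules in the gas phase of 13.5 kcal/mol at B3LYP-D3(BJ)/def2-SVP, 23.6 kcal/mol at B3LYP/6-31G(d), 12.6 kcal/mol at B3LYP-D3(BJ)/6-31G(d), 21.3 kcal/mol at ωB97X-D/def2-TZVP and 18.0 kcal/mol at ωB97M-V/def2-TZVP. The blind forecast of 26.0 kcal/mol for the barrier in electronic energy above the separated molecules at ωB97M-V/def2-TZVP//B3LYP-D3(BJ)/def2-SVP in the gas phase was 8.0 kcal/mol too high.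

Continuum media come next. Going from the gas phase to a conductor-like polarizable continuum model of toluene at B3LYP-D3(BJ)/def2-SVP, in electronic energy, moves the barrier, counted from the separated molecules, by 0.5 kcal/mol: the two values count as about the same. Going from the gas phase to the SMD (solvation model based on density) continuum model of toluene at B3LYP-D3(BJ)/def2-SVP, in electronic energy, raises the barrier, counted from the separated molecules, by 3.9 kcal/mol. Going from the gas phase to a conductor-like polarizable continuum model of acetonitrile at B3LYP-D3(BJ)/def2-SVP, in electronic energy, moves the barrier, counted from the separated molecules, by 0.9 kcal/mol: the two values count as about the same. Going from the gas phase to the SMD (solvation model based on density) continuum model of acetonitrile at B3LYP-D3(BJ)/def2-SVP, in electronic energy, raises the barrier, counted from the separated molecules, by 2.7 kcal/mol.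

What does the whole step come to? I write down a reaction energy that comes to -22.2 kcal/mol in electronic energy between the separate, relaxed molecules of the two sides at ωB97M-V/def2-TZVP//B3LYP-D3(BJ)/def2-SVP in the gas phase.

Now the geometry. I take the methyl side, and the optimised structure has a C3-C4 distance of 2.25 Å at the transition state. The forecast of 2.36 Å for C3-C4 was 0.11 Å too long, which counts as a hit.

I cross to the trifluoromethyl side, where the saddle point has a C7-C2 distance of 2.05 Å. The forecast of 2.20 Å for C7-C2 was 0.15 Å too long, which counts as a hit.

The product gives me the yardstick for both distances: a C3-C4 distance of 1.58 Å at the product end of the path and a C7-C2 distance of 1.55 Å.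

Distances are one measure and bond orders are another. Charges are IAO charges and bond orders are Wiberg bond orders in the IAO basis, at B3LYP-D3(BJ)/def2-SVP. The two forming bonds carry C3-C4 with a bond order of 0.31 at the transition state and C7-C2 with a bond order of 0.42. Between the two carbons of partner B stands C4-C2 with a bond order of 1.41. Inside the ring I find N1-N8 with a bond order of 1.63 and N9-N10 with a bond order of 1.61. On the side of C3 I find C3-N1 with a bond order of 1.21 and C3-N9 with a bond order of 1.24. On the side of C7 I find N8-C7 with a bond order of 1.21 and N10-C7 with a bond order of 1.22.

The pair of forming bonds also has a single figure, and the calculation reports a synchronicity of 0.86 at the transition state. Along the path the bonds change in one stage.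

How far have the forming bonds come? C3-C4 stands at 34% of its change in bond order at the transition state, and C7-C2 stands at 45% of its change in bond order. The two forming bonds have made 39% of their change in bond order on average. The blind forecast that the transition state would be central does not hold: this is an early transition state.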